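Consider the step `C=C[C@H](O)[N@@H+:2]([O-:6])[CH3:9]>>C=CC(O)[NH:2][O:6][CH3:9]`. How high is the barrier, and is the transition state early, central or late? The convention for the answer: the level is B3LYP-D3/TZVP in the gas phase and the energies are given in electronic energy, unless something else is named; a barrier is counted from the reactant as the data set optimised it on its own. The RGD1 data set gives the energies, at B3LYP-D3/TZVP; ours, on the set's geometries, are the bond orders and charges, at B3LYP-D3(BJ)/def2-SVP; the set assigned the saddle point to this reaction with a trained classifier, and it reports no path followed from it at a DFT level.

Which bonds change? In the reactant `C=C[C@H](O)[N@H+:2]([CH3:9])[O-:6]`, N2 carries a formal positive charge and is bonded to a hydrogen, to the methyl carbon C9, to the carbon that bears the hydroxyl and vinyl groups, and to O6, which carries the formal negative charge. In the product `C=CC(O)[NH:2][O:6][CH3:9]` both formal charges are gone and the methyl group sits on oxygen. C9-N2 breaks and C9-O6 forms. The bond between N2 and O6 is drawn single on both sides.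

What shape must the saddle point have? N2 and O6 are direct neighbours, so C9, N2 and O6 make up a ring of three atoms, and the methyl carbon is tied to both heteroatoms at once.

What would one expect from the structures alone? The forecaster pictured O6 as the nucleophile and C9 as the electrophilic site, with N2 as the leaving atom. It reasoned that the small ring would give poor overlap at the migrating carbon, and that a methyl group could not support cationic or radical character well. The forecaster argued that cancelling the charge separation should make the product lower in energy, but that this would take only some height off an intrinsically hard shift. Both partial bonds were expected to be long, with the forming one expected to be slightly the shorter.

How long are the two partial bonds? The calculation gives 1.90 Å for C9-O6 and 1.84 Å for C9-N2 at the transition state. The guess that the forming bond would be the shorter of the two did not hold. On the forming bond: the forecast of 1.95 Å for C9-O6 came out 0.05 Å too long, which counts as a hit. On the breaking bond: the forecast of 2.05 Å for C9-N2 came out 0.21 Å too long.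

How far has each bond changed? A definition is needed here: by bond order is meant the Wiberg bond order in the IAO basis, by charge the IAO charge, at B3LYP-D3(BJ)/def2-SVP on the data set's geometries. The saddle point shows a C9-O6 bond order of 0.41 at the transition state and a C9-N2 bond order of 0.49. On how far each has come: C9-O6 stands at 38% of its change in bond order, and C9-N2 stands at 48% of its change in bond order. As a single figure for both, on average the two forming and breaking bonds stand at 43% of their change in bond order. The calculation also gives a synchronicity of 0.88 at the transition state. On the position of the saddle point: this is a central transition state.

Where does the charge sit in the three-membered ring? The calculation finds O6 with a charge of -0.57 e at the transition state, N2 with a charge of -0.12 e and C9 with a charge of -0.15 e.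

How do the two sides compare in energy? The calculation gives a reaction energy of -7.1 kcal/mol in electronic energy at B3LYP-D3/TZVP in the gas phase (between the molecules of the two sides, each as the data set optimised it on its own).

How high is the climb? For the forward direction the calculation gives a barrier of 70.4 kcal/mol in electronic energy at B3LYP-D3/TZVP in the gas phase (above the reactant as the data set optimised it on its own). On that height: the blind forecast of 47.0 kcal/mol for the barrier in electronic energy at B3LYP-D3/TZVP in the gas phase (above the reactant as the data set optimised it on its own) came out 23.4 kcal/mol too low. For the back reaction it gives a reverse barrier of 77.5 kcal/mol in electronic energy at B3LYP-D3/TZVP in the gas phase (above the product as the data set optimised it on its own).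

Answer: a barrier of 70.4 kcal/mol in electronic energy at B3LYP-D3/TZVP in the gas phase (above the reactant as the data set optimised it on its own); a central transition state.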